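`C[CH2:9][OH:3].C[C@@H](c1ccc(F)cc1)[CH:5]=[O:1]`

I start with what is drawn. C9 carries a methyl group, the hydroxyl oxygen O3 and the hydrogen H9. C5 is a carbonyl carbon, double-bonded to O1. The carbon next to C5 bears a methyl group and a para-fluorophenyl ring. I write the step down: `C[CH2:9][OH:3].C[C@@H](c1ccc(F)cc1)[CH:5]=[O:1]>>C[CH:9]=[O:3].C[C@@H](c1ccc(F)cc1)[CH2:5][OH:1]`. The step drawn here, read from left to right, is an uncatalysed transfer of two hydrogens from an alcohol to a carbonyl group.

Now I read off the changes. H9-C9 breaks and H9-C5 forms. O3-H3 breaks and H3-O1 forms. C9-O3 rises to a double bond. C5-O1 drops to a single bond.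

How hard should this be? The forecaster pictured both hydrogens moving in one concerted motion around a ring. The forecaster reasoned that the two carbons would have to approach closely. The forecaster argued that no metal or acid would be there to polarize the carbonyl. It expected the fluorophenyl group to help hydride acceptance at C5 only slightly. The forecaster thought that the methyl group on C9 would assist hydride release only mildly. The forecaster concluded that the step would be hard.

What about the balance of the two sides? The forecaster reasoned that one aldehyde and one primary alcohol would simply be traded for another pair. It expected the lost carbonyl to enjoy somewhat more alkyl stabilization than the new one. The forecaster concluded that the transfer should be slightly uphill.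

Now I commit to numbers. Unless something else is named, barriers are counted from the separated molecules and given in electronic energy, in the gas phase, at ωB97M-V/def2-TZVP//B3LYP-D3(BJ)/def2-SVP. The calculation gives a barrier of 27.3 kcal/mol above the separated molecules, in electronic energy at ωB97M-V/def2-TZVP//B3LYP-D3(BJ)/def2-SVP in the gas phase. The blind forecast of 45.0 kcal/mol for the barrier in electronic energy above the separated molecules at ωB97M-V/def2-TZVP//B3LYP-D3(BJ)/def2-SVP in the gas phase was 17.7 kcal/mol too high.

Next I keep the geometries and change the level. Level after level on the same structures (the saddle point and the minima on both sides, from B3LYP-D3(BJ)/def2-SVP), the barrier in electronic energy above the separated molecules in the gas phase reads 18.2 kcal/mol at B3LYP-D3(BJ)/def2-SVP, 26.3 kcal/mol at M06-2X/6-311+G(d,p), 26.2 kcal/mol at M06-2X/def2-TZVP and 27.3 kcal/mol at ωB97M-V/def2-TZVP. I take the geometry's own level as my yardstick. With B3LYP-D3(BJ)/def2-SVP as the reference, M06-2X/6-311+G(d,p)//B3LYP-D3(BJ)/def2-SVP gives a barrier, counted from the separated molecules, that is 8.1 kcal/mol higher, in electronic energy in the gas phase. I repeat that comparison once. With B3LYP-D3(BJ)/def2-SVP as the reference, M06-2X/def2-TZVP//B3LYP-D3(BJ)/def2-SVP gives a barrier, counted from the separated molecules, that is 8.0 kcal/mol higher, in electronic energy in the gas phase.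

Where does the step lead? The calculation finds a reaction energy of -3.2 kcal/mol between the minima at the two ends of the path, in electronic energy at ωB97M-V/def2-TZVP//B3LYP-D3(BJ)/def2-SVP in the gas phase. I note a reaction energy of -3.8 kcal/mol between the minima at the two ends of the path, in electronic energy at B3LYP-D3(BJ)/def2-SVP in the gas phase. I also get a reaction energy of -1.4 kcal/mol between the separate, relaxed molecules of the two sides, in electronic energy at ωB97M-V/def2-TZVP//B3LYP-D3(BJ)/def2-SVP in the gas phase. The blind forecast of 2.0 kcal/mol for the reaction energy in electronic energy between the separate, relaxed molecules of the two sides at ωB97M-V/def2-TZVP//B3LYP-D3(BJ)/def2-SVP in the gas phase was 3.4 kcal/mol too high.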